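Notes for later, one silyl step: `C[Si](C)(C)C[C:9]([N:1](C)[SiH3:3])=[O:6]>>C[Si](C)(C)C/[C:9](=[N:1]\C)[O:6][SiH3:3]`.

The forecaster pictured silicon going pentacoordinate at the saddle point, bound to N1 and O6 at once. The step drawn here, read from left to right, is a 1,3-shift of a silyl group from nitrogen to oxygen. Reading the drawing: N1 carries a methyl group, the parent silyl group on Si3 and the carbonyl carbon C9, and C9 carries O6 and a trimethylsilylmethyl group. Si3-N1 breaks, Si3-O6 forms, N1-C9 rises to a double bond and C9-O6 drops to a single bond.

The forecaster judged that silicon should tolerate such a hypervalent arrangement well. It reasoned that the amide oxygen should already be nucleophilic. The forecaster assumed that the small parent silyl group would keep pentacoordinate silicon easy to reach. It thought that the trimethylsilylmethyl group on C9 would ease the attack on silicon slightly. The forecaster concluded that the shift should be concerted and not very demanding. For the distances, the forecaster assumed that both partial bonds at the saddle point would be stretched past normal single-bond values. It argued that the two ends of the path should lie close in energy, with the product end a little higher. The forecaster inferred that the saddle point should therefore lie midway along the path, central in shape.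

Now the calculation, starting on the nitrogen side. The optimised reactant has Si3-N1 at 1.79 Å at the reactant end of the path. The optimised saddle point has Si3-N1 at 2.01 Å at the transition state. The forecast of 2.05 Å for Si3-N1 was 0.04 Å too long, which counts as a hit. On the oxygen side the same structure has Si3-O6 at 1.92 Å. The forecast of 2.00 Å for Si3-O6 was 0.08 Å too long, which counts as a hit. The path finishes with Si3-O6 at 1.72 Å at the product end of the path.

Next question: how much of each bond is there at the transition state? Charges are IAO charges and bond orders are Wiberg bond orders in the IAO basis, at B3LYP-D3(BJ)/def2-SVP. Across the bridge the transition state holds a bond order of 0.47 for Si3-O6 at the transition state and a bond order of 0.47 for Si3-N1. The frame bonds stand at a bond order of 1.52 for N1-C9 and a bond order of 1.25 for C9-O6.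

The charges are worth setting next to their reactant values, atom by atom. Silicon has 0.75 e on Si3 at the reactant end of the path, set beside 0.78 e on Si3 at the transition state. Nitrogen has -0.43 e on N1 at the reactant end of the path, set beside -0.36 e on N1 at the transition state. Oxygen has -0.51 e on O6 at the reactant end of the path, set beside -0.55 e on O6 at the transition state.

How far have the bonds come at that point? Si3-O6 has covered 60% of the way to its product bond order, and Si3-N1 has covered 47% of the way to its product bond order. On average the two forming and breaking bonds stand at 53% of their change in bond order. The calculation also has a synchronicity of 0.87 at the transition state. The blind forecast that the transition state would be central holds: the saddle point is central. The path runs in one stage.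

Last, the height of the path. The level is ωB97M-V/def2-TZVP//B3LYP-D3(BJ)/def2-SVP in the gas phase and the energies are given in electronic energy, unless something else is named; a barrier is counted from the minimum at the reactant end of the path. Between the two ends the calculation gives a reaction energy of 4.1 kcal/mol in electronic energy between the minima at the two ends of the path at ωB97M-V/def2-TZVP//B3LYP-D3(BJ)/def2-SVP in the gas phase. The climb itself comes out as a barrier of 10.1 kcal/mol in electronic energy above the minimum at the reactant end of the path at ωB97M-V/def2-TZVP//B3LYP-D3(BJ)/def2-SVP in the gas phase. The blind forecast of 22.0 kcal/mol for the barrier in electronic energy above the minimum at the reactant end of the path at ωB97M-V/def2-TZVP//B3LYP-D3(BJ)/def2-SVP in the gas phase was 11.9 kcal/mol too high.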